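Two bonds have to be made in `C[C:8]#[N+:9][CH2-:7].C[C:5]([N+](=O)[O-])=[CH2:6]>>C[C:8]1=[N:9][CH2:7][CH2:6][C@@:5]1(C)[N+](=O)[O-]`: C8-C5 and C7-C6. C5-C6 drops to a single bond. No drawn bond breaks, and every atom of the two reactants ends up in the product.

What do the two reactants look like as drawn? One of them, `[CH2-:7][N+:9]#[C:8]C`, has a backbone of C7, N9 and C8. C7 is a methylene carbon with a formal negative charge, and N9 carries a formal positive charge. A triple bond joins N9 to C8, which bears a methyl group. The other, `[CH2:6]=[C:5](C)[N+](=O)[O-]`, has a methyl group and a nitro group on C5, and a double bond joins C5 to C6, a terminal methylene carbon.

Which ends meet? C7 and C8 are the two ends of the backbone, and C5 and C6 are the two ends of the double bond. C7 meets C6, so the two methylene carbons become neighbours. C8 meets C5, the carbon that bears the nitro group.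

What does the product look like? The product `C[C:8]1=[N:9][CH2:7][CH2:6][C@@:5]1(C)[N+](=O)[O-]` holds one ring of five atoms. Going round it from C8, one passes N9, C7, C6 and C5, and C5 closes back onto C8. C8 keeps its methyl group and is now joined to N9 by a carbon-nitrogen double bond, which is what remains of the triple bond. C5 keeps both its methyl group and its nitro group, and with C6 and C8 as its other two neighbours it is a stereocentre, drawn in one configuration. The formal charges on C7 and N9 are gone in the product, and the nitro group stands as drawn on both sides.

How high is the saddle point between the two reactants and this ring?

Each number in a solvent rests on single points at the gas-phase geometries, in electronic energy at B3LYP-D3(BJ)/def2-SVP, and is set against the gas phase; the barrier is counted from the complex of the two partners; up to 0.5 kcal/mol counts as about the same.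

The calculation finds a barrier of 2.6 kcal/mol in the gas phase.

Acetonitrile lowers the barrier by 2.1 kcal/mol in the conductor-like model and lowers it by 1.7 kcal/mol in SMD.

Toluene lowers the barrier by 1.1 kcal/mol in the conductor-like model and lowers it by 0.9 kcal/mol in SMD.

In the conductor-like model the barrier comes out 1.0 kcal/mol lower in acetonitrile than in toluene.

The charges are IAO charges.

The labelled atoms are the carbons C5, C6, C7 and C8 and the nitrogen N9 as drawn, and at them C8-C5 and C7-C6 form, C5-C6 drops to a single bond, and the carbon-nitrogen triple bond becomes a double bond.

The labelled atoms bear about as much charge, whatever its sign, at the transition state as at the reactant end of the path.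

Take 100 steps computed alike whose labelled atoms bear about as much charge, signs aside, at the transition state: acetonitrile in the conductor-like model lowers the barrier in 51 of them, leaves it about the same in 33 and raises it in 16; this step is among the 51 with the lower barrier; in SMD acetonitrile lowers this step's barrier.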